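Problem as set: the reaction is `C[O:9][CH2:8]/[C:1](C)=[CH:7]/N>>C[O:9][C@@H:7](N)[C:1](C)=[CH2:8]`, a single step in which the methoxy oxygen changes its carbon partner. How high is the barrier, and what is the reaction energy? The convention for the answer: what follows is electronic energy at B3LYP-D3/TZVP in the gas phase wherever nothing else is named, with each barrier counted from the reactant as the data set optimised it on its own. The RGD1 data set gives the energies, at B3LYP-D3/TZVP; ours, on the set's geometries, are the bond orders and charges, at B3LYP-D3(BJ)/def2-SVP; the set assigned the saddle point to this reaction with a trained classifier, and it reports no path followed from it at a DFT level.

Solution. I read the structures before anything else. In the reactant O9 is bonded to the methylene carbon C8, C8 is bonded to C1, and C1 carries a methyl group and a double bond to C7, which bears the amino group. In the product O9 sits on C7, next to the amino group, and C8 is a terminal methylene carbon. Bond by bond: C7-O9 forms and C8-O9 breaks. C1-C7 drops to a single bond, and C8-C1 rises to a double bond. The reacting atoms C1, C7, C8 and O9 close a ring of four atoms at the saddle point, so this is a shift of the methoxy group from one terminus of a three-carbon unit to the other.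

What would one say from the structures alone? The forecaster reasoned that an oxygen bridging both carbon termini in a four-membered arrangement overlaps poorly, so the barrier should be high. It argued that the lone pair of the amino group would push electron density toward C7 and C1, and it pictured partial iminium character at C7 with partial alkoxide character at O9. The forecaster expected this push to bring the barrier below that of a plain allyl ether shift. The forecaster thought the product would lie somewhat under the reactant. From that it inferred that the breaking bond should be stretched without being very long, and that the forming bond should remain the longer contact.

Now the energy question. For this step the calculation gives a barrier in electronic energy at B3LYP-D3/TZVP in the gas phase (above the reactant as the data set optimised it on its own) that comes to 48.4 kcal/mol. On the barrier: the blind forecast of 43.0 kcal/mol for the barrier in electronic energy at B3LYP-D3/TZVP in the gas phase (above the reactant as the data set optimised it on its own) lies 5.4 kcal/mol under the calculated value. The balance between the two sides comes out as a reaction energy of -0.3 kcal/mol in electronic energy at B3LYP-D3/TZVP in the gas phase (between the molecules of the two sides, each as the data set optimised it on its own). For the back reaction the calculation gives a reverse barrier of 48.7 kcal/mol in electronic energy at B3LYP-D3/TZVP in the gas phase (above the product as the data set optimised it on its own).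

Next question: how is O9 placed between its two carbon partners at the saddle point? The calculation puts 2.42 Å for C7-O9 and 2.30 Å for C8-O9 at the transition state. On the forming contact: the forecast of 2.15 Å for C7-O9 is 0.27 Å shorter than the calculated value. On the breaking contact: the forecast of 2.05 Å for C8-O9 is 0.25 Å shorter than the calculated value.

Distances alone do not say how much bonding is left, so I need bond orders. A note on definitions: charges are IAO charges and bond orders are Wiberg bond orders in the IAO basis, at B3LYP-D3(BJ)/def2-SVP on the data set's geometries. The oxygen contacts show a bond order of 0.24 for C7-O9 at the transition state and a bond order of 0.31 for C8-O9. The carbon framework shows a bond order of 1.30 for C1-C7 and a bond order of 1.55 for C8-C1. On how far each oxygen bond has changed: C7-O9 stands at 24% of its change in bond order, and C8-O9 stands at 69% of its change in bond order. On the two compared: C8-O9 is further along than C7-O9 at the transition state. As an average, the two forming and breaking bonds have made 47% of their change in bond order on average at the transition state, and the transition state is central. The calculation also gives a synchronicity of 0.53 at the transition state.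

Last question: where does the charge sit in this four-atom ring? The calculation puts -0.63 e on O9 at the transition state, with 0.09 e on C7 and -0.16 e on C8.

In short: a barrier of 48.4 kcal/mol in electronic energy at B3LYP-D3/TZVP in the gas phase (above the reactant as the data set optimised it on its own); a reaction energy of -0.3 kcal/mol in electronic energy at B3LYP-D3/TZVP in the gas phase (between the molecules of the two sides, each as the data set optimised it on its own).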